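What could the forecaster see? It could see the structures, the bonds that change, the level and the medium. It could see no number from the calculation. I start where it started, with the step as drawn: `N#Cc1ccc([C:1]2=[CH:3][CH2:7][CH:6]=[CH:4][CH2:10]2)cc1>>N#Cc1ccc(-[c:1]2[cH:3][cH:7][cH:6][cH:4][cH:10]2)cc1.[H][H]`. As drawn, from left to right, this step is a loss of dihydrogen from a cyclohexa-1,4-diene to an arene.

I read the ring. It has six atoms. C1 carries the cyanophenyl group. C3-C1 and C4-C6 are drawn double. C7 and C10 are the two saturated ring carbons, across the ring from each other. C7 holds H7 and C10 holds H10. Two bonds break, H7-C7 and C10-H10. One bond forms, H7-H10. The ring ends as an arene, so all six ring bonds take part.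

Now the forecaster's reasoning, as I retell it. The forecaster reasoned, mistakenly, that the two breaking bonds were strong; they are doubly allylic, and so weak for C-H bonds. The forecaster argued that the two hydrogens started apart, so the climb should be high. The gain of the arene ring was expected to help, but the barrier should stay high all the same. The forecaster judged that the cyanophenyl group on C1 would matter little. The forecaster reasoned that the cyano group was remote, so the barrier should be close to that of the parent diene. A mildly exothermic step was expected. Both breaking bonds should be stretched at the saddle, yet neither should be broken. The forecaster expected a central transition state, and it guessed a length for each breaking bond.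

I turn to the calculation. Barriers are counted from the minimum at the reactant end of the path; unless something else is named they are given in electronic energy, in the gas phase, at ωB97M-V/def2-TZVP//B3LYP-D3(BJ)/def2-SVP. I want the height of the climb before anything else. The calculation gives a 49.5 kcal/mol barrier in electronic energy above the minimum at the reactant end of the path at ωB97M-V/def2-TZVP//B3LYP-D3(BJ)/def2-SVP in the gas phase. The blind forecast of 45.0 kcal/mol for the barrier in electronic energy above the minimum at the reactant end of the path at ωB97M-V/def2-TZVP//B3LYP-D3(BJ)/def2-SVP in the gas phase lies 4.5 kcal/mol under the calculated value.

I commit to the shape next. The path has a single stage, and the saddle point carries a single imaginary frequency of 1444i cm-1.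

I take the breaking bonds from their starting point, with H7-C7 measuring 1.11 Å at the reactant end of the path and C10-H10 measuring 1.11 Å. On the C7 side I arrive at H7-C7 measuring 1.51 Å at the transition state. The forecast of 1.45 Å for H7-C7 is 0.06 Å shorter than the calculated value and counts as a hit. Across the ring I arrive at C10-H10 measuring 1.50 Å. The forecast of 1.46 Å for C10-H10 is 0.04 Å shorter than the calculated value and counts as a hit. The new bond sits at H7-H10 measuring 1.03 Å, with H7-H10 measuring 0.76 Å at the product end of the path to compare.

How far have the bonds come? I fix the terms. Bond orders are Wiberg bond orders in the IAO basis and charges are IAO charges, at B3LYP-D3(BJ)/def2-SVP. The bond order of H7-C7 at the transition state, 0.45, and that of C10-H10, 0.46, are about the same. The new bond carries a bond order of 0.43 for H7-H10 at the transition state. On the C7 side of the ring I read a bond order of 1.20 for C7-C3, a bond order of 1.19 for C7-C6 and a bond order of 1.62 for C3-C1. On the C10 side I read a bond order of 1.15 for C1-C10, a bond order of 1.20 for C10-C4 and a bond order of 1.70 for C4-C6.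

I check the two hydrogens by charge. One shows H7 with a charge of 0.14 e at the reactant end of the path, then H7 with a charge of 0.04 e at the transition state. The other shows H10 with a charge of 0.13 e at the reactant end of the path, then H10 with a charge of 0.03 e at the transition state.

Now the position along the path. H7-C7 has covered 51% of the way to its product bond order, and C10-H10 has covered 50% of the way to its product bond order. Along the path H7-C7 and C10-H10 change together. H7-H10 has covered 42% of the way to its product bond order at the transition state. On average the three forming and breaking bonds stand at 48% of their change in bond order. The blind forecast that the transition state would be central holds: the saddle point is central.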